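Question: for the rearrangement `[H]/[O+]=[C-:9]/[N:4](N)[C:6](=C)O>>C=[C:6](O)/[C:9](O)=[N:4]/N`, how high is the barrier, and by how much does it move when the level of theory is changed?

Two bonds are at stake. C9-C6 forms, and C6-N4 breaks. In the reactant `[H]/[O+]=[C-:9]/[N:4](N)[C:6](=C)O` the carbon C9 carries a formal negative charge beside a protonated oxygen with a formal positive charge, and it is bonded to N4. N4 in turn holds an amino group and the vinylic carbon C6, which bears a hydroxyl group and a terminal methylene group. In the product `C=[C:6](O)/[C:9](O)=[N:4]/N` the carbon C6 has left the nitrogen and sits on C9, while C9 and N4 are drawn with a double bond, the double bond from C9 to oxygen has dropped to a single bond, and the formal charges are gone. The group on C6 thus migrates from one atom to its neighbour. At the saddle point the reacting atoms C9, N4 and C6 form a ring of three atoms.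

The saddle point and the minima on both sides were optimised at B3LYP-D3(BJ)/def2-SVP, and every other level enters as a single point on those geometries. What does each level give for the climb? What does each give for the energy between the two ends? How does each of the larger-basis levels shift the barrier against the geometry's own level?

A convention comes before any energy: what follows is electronic energy at B3LYP-D3(BJ)/def2-SVP in the gas phase wherever nothing else is named, with each barrier counted from the minimum at the reactant end of the path.

As for the barriers, on the geometries optimised at B3LYP-D3(BJ)/def2-SVP, the saddle point's and those of the minima on both sides, the barrier in electronic energy above the minimum at the reactant end of the path in the gas phase comes to 41.2 kcal/mol at B3LYP-D3(BJ)/def2-SVP, 41.1 kcal/mol at B3LYP/def2-SVP, 39.7 kcal/mol at M06-2X/def2-TZVP and 40.9 kcal/mol at ωB97M-V/def2-TZVP.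

Now the reaction energies, in the same order of levels. At the geometry's own level the step has a -30.9 kcal/mol reaction energy in electronic energy between the minima at the two ends of the path at B3LYP-D3(BJ)/def2-SVP in the gas phase. Leaving out the dispersion term yields a -31.1 kcal/mol reaction energy in electronic energy between the minima at the two ends of the path at B3LYP/def2-SVP//B3LYP-D3(BJ)/def2-SVP in the gas phase. Next comes a -30.2 kcal/mol reaction energy in electronic energy between the minima at the two ends of the path at M06-2X/def2-TZVP//B3LYP-D3(BJ)/def2-SVP in the gas phase. The fourth value is a -29.2 kcal/mol reaction energy in electronic energy between the minima at the two ends of the path at ωB97M-V/def2-TZVP//B3LYP-D3(BJ)/def2-SVP in the gas phase.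

The shifts of the barrier remain. For the dispersion term, at B3LYP-D3(BJ)/def2-SVP, in electronic energy, the D3(BJ) dispersion term moves the barrier, counted from the minimum at the reactant end of the path, by 0.2 kcal/mol, which counts as about the same. Set against B3LYP-D3(BJ)/def2-SVP, M06-2X/def2-TZVP//B3LYP-D3(BJ)/def2-SVP lowers the barrier, counted from the minimum at the reactant end of the path, by 1.5 kcal/mol, both in electronic energy in the gas phase. Set against B3LYP-D3(BJ)/def2-SVP, ωB97M-V/def2-TZVP//B3LYP-D3(BJ)/def2-SVP moves the barrier, counted from the minimum at the reactant end of the path, by 0.3 kcal/mol, which counts as about the same, both in electronic energy in the gas phase.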